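`O=[C:1]=[CH:4]Cl.COc1ccccc1[CH:7]=[O:5]>>COc1ccccc1[C@@H:7]1[C@@H:4](Cl)[C:1](=O)[O:5]1`

`O=[C:1]=[CH:4]Cl.FC(F)(F)c1cccc([CH:7]=[O:5])c1>>O=[C:1]1[C@H:4](Cl)[C@@H:7](c2cccc(C(F)(F)F)c2)[O:5]1`

As drawn, from left to right, either reaction is a [2+2] cycloaddition of a ketene with a carbonyl compound to a beta-lactone.

What stays the same in both reactions is the ketene partner, chloroketene. Its central carbon C1 carries the terminal oxygen and is double-bonded to C4, which holds one chlorine and one hydrogen. The second partner in each case is an aromatic aldehyde, in which the carbonyl carbon C7 is double-bonded to O5 and attached to a benzene ring. In the 2-methoxyphenyl member and the 3-(trifluoromethyl)phenyl member alike, two bonds form, C4-C7 and C1-O5, and no bond breaks as drawn. C4-C1 drops to a single bond, and C7-O5 drops to a single bond. The one group that is changed is the aryl group on C7, an atom that gains a bond. In the 2-methoxyphenyl member, the benzene ring bears a methoxy group on the ring carbon next to the one attached to C7. In the 3-(trifluoromethyl)phenyl member, it bears a trifluoromethyl group on the ring carbon two positions away from the one attached to C7. Neither of these ring substituents is itself attached to a reacting atom. The ring of each product has four members, three carbons and one oxygen. In that beta-lactone, C1 keeps its terminal oxygen as a carbonyl oxygen, C4 keeps the chlorine, C7 keeps the aryl group, and O5 is the ring oxygen.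

All barriers here are electronic energies from one level, B3LYP-D3(BJ)/def2-SVP; at 1.0 kcal/mol or less a gap counts as too close to call; either member's barrier starts from the separated molecules; each structure is the one optimised in the gas phase, with the solvent model added by a single-point calculation.

The barriers in the gas phase are 6.5 kcal/mol for the 2-methoxyphenyl member and 9.8 kcal/mol for the 3-(trifluoromethyl)phenyl member; the 2-methoxyphenyl member's is the lower by 3.3 kcal/mol.

The 2-methoxyphenyl member's barrier stands at 3.2 kcal/mol and the 3-(trifluoromethyl)phenyl member's at 7.4 kcal/mol in a conductor-like polarizable continuum model of acetonitrile; the gap is 4.2 kcal/mol, and the lower barrier is the 2-methoxyphenyl member's.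

With the change of medium the 2-methoxyphenyl member's barrier moves by -3.3 kcal/mol and the 3-(trifluoromethyl)phenyl member's by -2.4 kcal/mol; the gap between the two, counted as the 3-(trifluoromethyl)phenyl member's barrier less the 2-methoxyphenyl member's, changes from +3.3 kcal/mol to +4.2 kcal/mol, by 0.9 kcal/mol.

Taking the counted pairs of the class together, 455 pairs of 355 reactions, a gap moves by 0.7 kcal/mol in the median where a barrier moves by 0.9 kcal/mol (sizes alone), and by 1.5 kcal/mol or less in eight pairs of ten; 332 of the pairs have a gap that is called in the gas phase: in the conductor-like model of acetonitrile the order is kept in 306 of these, turned round in 5 and too close to call in 21; the count takes in this pair too.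

With a further pair of the class in view, the estimate of the gap in the conductor-like model of acetonitrile is the gap in the gas phase, to within 1.5 kcal/mol in eight cases of ten; against a gap's 0.7 kcal/mol, a barrier's own median move is 0.9 kcal/mol: more, but not twice as much; none of these numbers says how accurate the continuum model is.

This pair's gap moves by 0.9 kcal/mol, within the allowance of 1.5 kcal/mol; the order of the two holds, with the 2-methoxyphenyl member the lower in the gas phase as in the conductor-like model of acetonitrile.

How often such an estimate holds was counted on some computed cases of the class; for further cases it may hold less often.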